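`N#C/[CH:4]=[CH:7]/[CH:3]=[CH2:2].CC(C)[CH:9]=[O:5]>>CC(C)[C@H:9]1[C@@H:4](C#N)[CH:7]=[CH:3][CH2:2][O:5]1`

`N#C/[CH:4]=[CH:7]/[CH:3]=[CH2:2].C1CC1[CH:9]=[O:5]>>N#C[C@@H:4]1[CH:7]=[CH:3][CH2:2][O:5][C@@H:9]1C1CC1`

The pair shown is made of two reactions of a single class: from left to right as drawn, a hetero-Diels-Alder reaction of a diene with a heterodienophile each time.

The isopropyl member carries an isopropyl group on C9 where the cyclopropyl member carries a cyclopropyl group, and this is the single change between the two reactions as drawn. The left-hand side of each reaction holds two separate molecules: the open-chain diene, which is the same in both members, with its cyano group on C4, and an aldehyde, with C9 as its carbonyl carbon and O5 as its oxygen. The right-hand side of each holds one molecule, with a ring of six atoms linked O5 to C2, C2 to C3, C3 to C7, C7 to C4, C4 to C9 and C9 to O5. In both members, C4-C9 forms and C2-O5 forms. C7-C3 rises to a double bond. C4-C7 drops to a single bond, C3-C2 drops to a single bond, and C9-O5 drops to a single bond. The changed group sits directly on an atom whose bonds change: on the left-hand side it is attached to the carbonyl carbon C9, and on the right-hand side to the ring carbon C9, which is bonded to both C4 and O5.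

The four numbers rest on the structures optimised at B3LYP-D3(BJ)/def2-SVP, on which the harmonic frequencies are computed at the same level; the four reaction energies are computed at B3LYP-D3(BJ)/def2-SVP for the gas phase; for both members the reaction energy is taken between the separate, relaxed molecules of the two sides, right-hand side less left-hand side; lower means further towards the negative; at 1.0 kcal/mol or less apart, two reaction energies are too close to call; the conditions behind a free energy are an ideal gas at 1 atm for each molecule, and 298.15 K; two molecules end as one in both reactions: translation and rotation are given up for vibration, a loss of entropy that the free energy counts and the electronic energy does not.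

Taken in electronic energy, the reaction energy is -21.4 kcal/mol in the isopropyl member's case and -17.9 kcal/mol in the cyclopropyl member's; the two differ by 3.5 kcal/mol, with the isopropyl member the lower.

In free energy the isopropyl member shows a reaction energy of -2.0 kcal/mol, the cyclopropyl member one of 0.7 kcal/mol, so that the isopropyl member lies 2.7 kcal/mol lower.

Run the cyclopropyl member's reaction forwards and the isopropyl member's backwards, on paper: the energy of that exchange is the cyclopropyl member's reaction energy less the isopropyl member's.

The shifts from electronic energy to free energy are +19.4 kcal/mol (the isopropyl member) and +18.6 kcal/mol (the cyclopropyl member); with its sign, the difference is +3.5 kcal/mol before and +2.7 kcal/mol after the change, 0.8 kcal/mol apart.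

For 479 pairs from 470 reactions of the class, a pair's difference changes by a median of 0.3 kcal/mol, against 18.9 kcal/mol for a reaction energy alone, both as sizes; in eight pairs out of ten the change is 0.7 kcal/mol or less; for the 337 pairs that can be ranked in electronic energy, the ranking in free energy is the same in 317, reversed in none and too close to call in 20; this pair is part of that count.

If a further pair from the class is to be judged, take the difference as it stands in electronic energy and use that value in free energy: eight pairs out of ten stay within 0.7 kcal/mol; of the 337 ranked pairs the ranking survives in 317; one reaction energy alone shifts by 18.9 kcal/mol in the median, at least double the 0.3 kcal/mol of a difference; whether the harmonic treatment is right in itself, these counts do not say.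

In this pair the difference changes by 0.8 kcal/mol, outside the rule's 0.7 kcal/mol; in electronic energy as in free energy, the lower reaction energy belongs to the isopropyl member.

How often such an estimate holds was counted on some computed cases of the class; for further cases it may hold less often.

With the geometries unchanged, a better level, ωB97M-V/def2-TZVP, gives electronic reaction energies of -24.5 kcal/mol for the isopropyl member and -21.5 kcal/mol for the cyclopropyl member. In free energy that makes -2.9 kcal/mol for the cyclopropyl member, which is downhill, not uphill.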